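A forecaster who sits down to this step has the drawn structures and the bonds that change, and no computed number: it can read which atoms must join, and it cannot read any energy or any length at the saddle point. The step as drawn is `[N-:4]=[N+:6]=[O:7].C[C:1](C)=[CH:8]C1CCC1>>C[C:1]1(C)[N:4]=[N:6][O:7][C@@H:8]1C1CCC1`. The step drawn here, read from left to right, is a 1,3-dipolar cycloaddition of nitrous oxide to an alkene. Partner A is `[N-:4]=[N+:6]=[O:7]`, which bears N4, N6 and O7, and partner B is `C[C:1](C)=[CH:8]C1CCC1`, which bears C1 and C8.

What does the drawing settle? N4 is the nitrogen at one end of the three-atom chain, N6 stands in the middle and O7 closes the other end. C1 carries two methyl groups, and C8 carries the cyclobutyl group and one hydrogen. Two bonds form, N4-C1 and O7-C8, and a five-membered ring closes. Everything else has to be reasoned out.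

What has to be known about the climb? The forecaster reasoned that the frontier orbitals of nitrous oxide would lie far from those of an alkyl-substituted alkene. It reasoned that the short multiple bonds of nitrous oxide would have to bend and lengthen at a large distortion cost. The forecaster concluded that both costs would weigh on the barrier and that a single figure could be named.

And the two new bonds at the saddle point? The forecaster reasoned that N4-C1 would stay long because it would close onto a quaternary carbon. The forecaster reasoned that O7-C8 would be short by comparison because the small oxygen end would attack the less substituted C8. As for the look of the whole structure, the forecaster reasoned that the forming bonds would still be stretched and the dipole already bent, and it concluded that the transition state would be central.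

Now to the calculation, and first to whether a saddle point exists at all. The optimised structure has a single imaginary frequency of 414i cm-1, and the path runs in one stage.

Unless the sentence names something else, read every energy as electronic energy at ωB97X-D/def2-TZVP on geometries from B3LYP-D3(BJ)/def2-SVP in the gas phase and every barrier as measured from the separated molecules. How do the two ends of the step compare? Between them the calculation has a reaction energy of -10.4 kcal/mol in electronic energy between the separate, relaxed molecules of the two sides at ωB97X-D/def2-TZVP//B3LYP-D3(BJ)/def2-SVP in the gas phase.

How close do the frontier orbitals of the partners come to each other? The gap from the HOMO of partner B to the LUMO of partner A at B3LYP-D3(BJ)/def2-SVP, 5.8 eV, is smaller than the gap from the HOMO of partner A to the LUMO of partner B at B3LYP-D3(BJ)/def2-SVP, 9.9 eV. What does it cost to bring the partners into shape, and what comes back once they interact? The 35.1 kcal/mol of electronic energy to distort partner A, the 10.4 kcal/mol of electronic energy to distort partner B and the electronic interaction energy of -23.0 kcal/mol between them add up to the barrier of 22.5 kcal/mol in electronic energy above the separated molecules at B3LYP-D3(BJ)/def2-SVP in the gas phase. The height to carry forward is a barrier of 31.1 kcal/mol in electronic energy above the separated molecules at ωB97X-D/def2-TZVP//B3LYP-D3(BJ)/def2-SVP in the gas phase. The blind forecast of 28.0 kcal/mol for the barrier in electronic energy above the separated molecules at ωB97X-D/def2-TZVP//B3LYP-D3(BJ)/def2-SVP in the gas phase lies 3.1 kcal/mol under the calculated value.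

Where do the new bonds stand in the saddle-point structure? Take the oxygen end: the calculation has O7-C8 at 2.12 Å at the transition state. The forecast of 2.05 Å for O7-C8 is 0.07 Å shorter than the calculated value and counts as a hit. At the nitrogen end the same structure has N4-C1 at 2.03 Å. The forecast of 2.35 Å for N4-C1 is 0.32 Å longer than the calculated value. The guess that O7-C8 would be the shorter of the two new bonds at the saddle point does not hold. For scale, the finished ring has O7-C8 at 1.44 Å at the product end of the path and N4-C1 at 1.49 Å.

Lengths alone leave open how far the bonding has come, so bond orders are needed. The bond orders are of Wiberg's kind, in the IAO basis and the charges are IAO charges, at B3LYP-D3(BJ)/def2-SVP. Has charge moved between the partners by the saddle point? Partner B has given up 0.20 e of charge at the transition state. The new bonds appear as O7-C8 with a bond order of 0.31 at the transition state and N4-C1 with a bond order of 0.41. The bonds inherited from the partners appear as C8-C1 with a bond order of 1.43, O7-N6 with a bond order of 1.38 and N4-N6 with a bond order of 2.08. What remains is the position of the saddle point along the path. On average the two forming bonds stand at 39% of their change in bond order. The blind forecast that the transition state would be central does not hold: the transition state is early.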